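`C[S@@:4](=[O:7])[CH2:6][CH2:9]c1ccc(C#N)cc1`

Read the groups off the drawing: sulfur S4 carries a methyl group, oxygen O7 on a double bond, and the methylene carbon C6; next to C6 stands C9, another methylene carbon, which bears H9 and a benzene ring with a cyano group at the para position: `C[S@@:4](=[O:7])[CH2:6][CH2:9]c1ccc(C#N)cc1>>C[S:4][OH:7].N#Cc1ccc([CH:9]=[CH2:6])cc1`.

As drawn, from left to right, this step is a sulfoxide syn elimination.

The left side is one molecule, `C[S@@:4](=[O:7])[CH2:6][CH2:9]c1ccc(C#N)cc1`, with a two-carbon chain between sulfur and the ring. S4 is a stereocentre as drawn, with the methyl group, O7, C6 and a lone pair around it. C6 sits directly on sulfur and C9 sits directly on the ring. O7 bears no hydrogen in this molecule, and H9 is one of the two hydrogens on C9. Along the drawn bonds, the path from O7 to H9 runs through S4, C6 and C9.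

H9-O7 forms, H9-C9 breaks, C6-S4 breaks, S4-O7 drops to a single bond, and C9-C6 rises to a double bond. The methyl group stays on sulfur, and the benzene ring and its cyano group keep all their bonds.

The right side holds two molecules. One is the sulfenic acid `C[S:4][OH:7]`, in which S4 bears the methyl group and O7, O7 bears the former H9, and S4 is no longer a stereocentre. The other is the styrene `[CH2:6]=[CH:9]c1ccc(C#N)cc1`, with its new carbon-carbon double bond: C6 is now a terminal methylene end, and C9 bears one hydrogen and the ring.

B3LYP-D3(BJ)/def2-SVP, gas phase, for energies, geometries and harmonic frequencies alike; in this class one molecule passes through the saddle point, and both barriers count from the reactant at its lowest located minimum.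

Vibrations keep half a quantum each even at absolute zero: the zero-point energy; its change on the way to the saddle point goes into the barrier.

In electronic energy 22.6 kcal/mol, with zero-point energy 18.5 kcal/mol: this reaction's correction comes to -4.1 kcal/mol.

66 reactions of the class are counted: their median correction is -4.0 kcal/mol, and four of five run from -4.3 kcal/mol to -3.6 kcal/mol.

Taking 4.0 kcal/mol off the electronic barrier of each of these reactions gave the one with zero-point energy to within 0.4 kcal/mol in at least four cases in five: the margin to keep.

22.6 kcal/mol less 4.0 kcal/mol leaves 18.6 kcal/mol; computed: 18.5 kcal/mol; the gap, 0.1 kcal/mol, lies inside the margin. This step's electronic barrier is better taken from ωB97M-V/def2-TZVP, which on the same geometries gives 33.1 kcal/mol.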